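Notes to self on one step. What sits where in `Clc1ccccc1[C:3]#[N+:9][O-:5].CO[C:6]#[CH:8]>>CO[c:6]1[o:5][n:9][c:3](-c2ccccc2Cl)[cH:8]1`: C3 carries a phenyl ring with a chlorine on the carbon next to the attachment point, and C3 is triple-bonded to N9, which carries a positive charge and holds O5 with a negative charge. On the other partner, C6 bears the methoxy group, and C8 at the end of the triple bond bears one hydrogen. As drawn, from left to right, this step is a 1,3-dipolar cycloaddition of a nitrile oxide to an alkyne. C3-C8 forms and O5-C6 forms, so O5, N9, C3, C8 and C6 end up in one ring of five atoms.

From the structures one would expect the methoxy group to donate into the triple bond. The forecaster reasoned that this would narrow the frontier orbital gap and keep the barrier down. The aryl group on C3 should stabilise the dipole somewhat and raise the barrier a little. The ortho chlorine should add a small cost as the aryl ring twists. For the whole step the forecaster expected a strong release of energy because a triple bond and a high-energy dipole would turn into two new bonds in a stabilised ring. It reasoned that conjugation lost at the aryl group would be roughly regained in the product.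

The setting, unless another is named: electronic energy, ωB97M-V/def2-TZVP//B3LYP-D3(BJ)/def2-SVP, the gas phase, with a barrier measured from the separated molecules. The calculation finds a barrier that comes to 13.7 kcal/mol in electronic energy above the separated molecules at ωB97M-V/def2-TZVP//B3LYP-D3(BJ)/def2-SVP in the gas phase. The blind forecast of 12.0 kcal/mol for the barrier in electronic energy above the separated molecules at ωB97M-V/def2-TZVP//B3LYP-D3(BJ)/def2-SVP in the gas phase was 1.7 kcal/mol too low, which counts as a hit.

That figure is bare electronic energy, and the other kinds of energy come next. Zero-point energy is the vibrational energy a molecule keeps even at absolute zero. With that term included, the saddle point stands at a barrier that comes to 14.0 kcal/mol in electronic energy with zero-point energy above the separated molecules at ωB97M-V/def2-TZVP//B3LYP-D3(BJ)/def2-SVP in the gas phase. Enthalpy gives a barrier that comes to 13.8 kcal/mol in enthalpy above the separated molecules at ωB97M-V/def2-TZVP//B3LYP-D3(BJ)/def2-SVP in the gas phase. The step to free energy brings a barrier that comes to 25.8 kcal/mol in free energy (harmonic, 1 atm) above the separated molecules at ωB97M-V/def2-TZVP//B3LYP-D3(BJ)/def2-SVP in the gas phase. Treating the low modes differently leaves a barrier that comes to 26.7 kcal/mol in free energy (low modes after Grimme, 1 atm) above the separated molecules at ωB97M-V/def2-TZVP//B3LYP-D3(BJ)/def2-SVP in the gas phase. Switching the standard state gives a barrier that comes to 23.9 kcal/mol in free energy (harmonic, 1 M) above the separated molecules at ωB97M-V/def2-TZVP//B3LYP-D3(BJ)/def2-SVP in the gas phase. With both changes the calculation lands on a barrier that comes to 24.9 kcal/mol in free energy (low modes after Grimme, 1 M) above the separated molecules at ωB97M-V/def2-TZVP//B3LYP-D3(BJ)/def2-SVP in the gas phase.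

Turning to the level of theory, keeping the structures of the saddle point and of the minima on both sides as B3LYP-D3(BJ)/def2-SVP gave them, the barrier in electronic energy above the separated molecules in the gas phase is 8.7 kcal/mol at B3LYP-D3(BJ)/def2-SVP, 12.2 kcal/mol at B3LYP/6-31G(d), 14.0 kcal/mol at ωB97X-D/6-311+G(d,p), 12.9 kcal/mol at ωB97X-D/def2-SVP and 13.7 kcal/mol at ωB97M-V/def2-TZVP. Going from B3LYP-D3(BJ)/def2-SVP to B3LYP/6-31G(d)//B3LYP-D3(BJ)/def2-SVP, in electronic energy in the gas phase, raises the barrier, counted from the separated molecules, by 3.5 kcal/mol. Next, going from B3LYP-D3(BJ)/def2-SVP to ωB97X-D/def2-SVP//B3LYP-D3(BJ)/def2-SVP, in electronic energy in the gas phase, raises the barrier, counted from the separated molecules, by 4.2 kcal/mol. Last, going from B3LYP-D3(BJ)/def2-SVP to ωB97X-D/6-311+G(d,p)//B3LYP-D3(BJ)/def2-SVP, in electronic energy in the gas phase, raises the barrier, counted from the separated molecules, by 5.3 kcal/mol.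

Now where the step leads. The whole step comes with a reaction energy that comes to -94.2 kcal/mol in electronic energy between the separate, relaxed molecules of the two sides at ωB97M-V/def2-TZVP//B3LYP-D3(BJ)/def2-SVP in the gas phase. On that quantity, the blind forecast of -66.0 kcal/mol for the reaction energy in electronic energy between the separate, relaxed molecules of the two sides at ωB97M-V/def2-TZVP//B3LYP-D3(BJ)/def2-SVP in the gas phase was 28.2 kcal/mol too high. The path itself ends with a reaction energy that comes to -86.4 kcal/mol in electronic energy between the minima at the two ends of the path at ωB97M-V/def2-TZVP//B3LYP-D3(BJ)/def2-SVP in the gas phase. The geometry's level has a reaction energy that comes to -79.5 kcal/mol in electronic energy between the minima at the two ends of the path at B3LYP-D3(BJ)/def2-SVP in the gas phase.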